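Two drawn bonds are at stake: in `CC(C)(C)/[CH:7]=[CH:6]/[CH2:2][SiH:8](C)C>>CC(C)(C)[C@H:7]([SiH:8](C)C)[CH:6]=[CH2:2]`, Si8-C2 breaks and Si8-C7 forms. The silicon atom Si8 leaves C2 for C7, the carbon that carries the tert-butyl group, and it keeps its two methyl groups and its hydrogen. In the same step, C2-C6 rises to a double bond and C6-C7 drops to a single bond. As drawn, from left to right, this step is a 1,3-silyl shift of an allylsilane.

What has to be known about this change? How high does the saddle point between the two ends stand? Does that number stay put when the kind of energy is changed, or when the level is changed? And where does the path end?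

A height means nothing until its terms are fixed, and here they are these: energies are given in electronic energy at ωB97M-V/def2-TZVP//B3LYP-D3(BJ)/def2-SVP in the gas phase, unless something else is named, and a barrier is counted from the reactant at its lowest located minimum. On those terms the calculation finds a 49.9 kcal/mol barrier in electronic energy above the reactant at its lowest located minimum at ωB97M-V/def2-TZVP//B3LYP-D3(BJ)/def2-SVP in the gas phase.

A bare electronic barrier leaves out the vibrations, so what happens when they enter? Zero-point energy brings a 48.9 kcal/mol barrier in electronic energy with zero-point energy above the reactant at its lowest located minimum at ωB97M-V/def2-TZVP//B3LYP-D3(BJ)/def2-SVP in the gas phase. The enthalpy comes with a 48.4 kcal/mol barrier in enthalpy above the reactant at its lowest located minimum at ωB97M-V/def2-TZVP//B3LYP-D3(BJ)/def2-SVP in the gas phase. Free energy is next, and its harmonic form gives a 50.5 kcal/mol barrier in free energy (harmonic, 1 atm) above the reactant at its lowest located minimum at ωB97M-V/def2-TZVP//B3LYP-D3(BJ)/def2-SVP in the gas phase.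

How are the soft vibrations handled, though? The treatment of low modes after Grimme gives each vibration an entropy between that of a harmonic oscillator and that of a free rotor, closer to the rotor the softer the vibration, while zero-point energy and enthalpy stay harmonic. This treatment yields a 49.7 kcal/mol barrier in free energy (low modes after Grimme, 1 atm) above the reactant at its lowest located minimum at ωB97M-V/def2-TZVP//B3LYP-D3(BJ)/def2-SVP in the gas phase.

Does the standard state matter? With the other standard state, the harmonic form gives a 50.5 kcal/mol barrier in free energy (harmonic, 1 M) above the reactant at its lowest located minimum at ωB97M-V/def2-TZVP//B3LYP-D3(BJ)/def2-SVP in the gas phase. The treatment of low modes then gives a 49.7 kcal/mol barrier in free energy (low modes after Grimme, 1 M) above the reactant at its lowest located minimum at ωB97M-V/def2-TZVP//B3LYP-D3(BJ)/def2-SVP in the gas phase.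

Can these comparisons be repeated at the level of the geometries? There, going from electronic energy to enthalpy at B3LYP-D3(BJ)/def2-SVP in the gas phase lowers the barrier, counted from the reactant at its lowest located minimum, by 1.5 kcal/mol. For the low modes, going from electronic energy to free energy (low modes after Grimme, 1 atm) at B3LYP-D3(BJ)/def2-SVP in the gas phase moves the barrier, counted from the reactant at its lowest located minimum, by 0.2 kcal/mol, which counts as about the same.

Kinds of energy aside, what does the choice of level do to the electronic barrier? With the saddle point and the minima on both sides kept as optimised at B3LYP-D3(BJ)/def2-SVP, the barrier in electronic energy above the reactant at its lowest located minimum in the gas phase comes to 52.1 kcal/mol at B3LYP-D3(BJ)/def2-SVP, 50.2 kcal/mol at M06-2X/6-311+G(d,p), 49.0 kcal/mol at M06-2X/def2-TZVP, 52.5 kcal/mol at ωB97X-D/6-311+G(d,p) and 49.9 kcal/mol at ωB97M-V/def2-TZVP.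

Each of these values can be set against the level of the geometries. In electronic energy in the gas phase, the change from B3LYP-D3(BJ)/def2-SVP to M06-2X/6-311+G(d,p)//B3LYP-D3(BJ)/def2-SVP lowers the barrier, counted from the reactant at its lowest located minimum, by 1.9 kcal/mol. Beside that, in electronic energy in the gas phase, the change from B3LYP-D3(BJ)/def2-SVP to M06-2X/def2-TZVP//B3LYP-D3(BJ)/def2-SVP lowers the barrier, counted from the reactant at its lowest located minimum, by 3.1 kcal/mol. Finally, in electronic energy in the gas phase, the change from B3LYP-D3(BJ)/def2-SVP to ωB97X-D/6-311+G(d,p)//B3LYP-D3(BJ)/def2-SVP moves the barrier, counted from the reactant at its lowest located minimum, by 0.4 kcal/mol, which counts as about the same.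

Where does the step lead? The path has a 4.2 kcal/mol reaction energy in electronic energy between the minima at the two ends of the path at B3LYP-D3(BJ)/def2-SVP in the gas phase. The step comes with a 4.0 kcal/mol reaction energy in electronic energy between the minima at the two ends of the path at ωB97M-V/def2-TZVP//B3LYP-D3(BJ)/def2-SVP in the gas phase.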